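`COC(=O)[C:2]1=[CH:7][CH:9]=[CH:1][CH2:5][S:8]1>>COC(=O)[C:2](/[CH:7]=[CH:9]\[CH:1]=[CH2:5])=[S:8]`

`Fc1ccccc1[C:2]1=[CH:7][CH:9]=[CH:1][CH2:5][S:8]1>>Fc1ccccc1[C:2](/[CH:7]=[CH:9]\[CH:1]=[CH2:5])=[S:8]`

One class holds both reactions shown: taken from left to right as drawn, either one is a six-electron ring opening of a 2H-thiopyran, in which the bond from sulfur to the saturated ring carbon breaks, to an open-chain thiocarbonyl compound with a cis middle double bond.

Both reactions start from the same ring and end in the same kind of chain, and the labels mean the same atoms in each. On the left-hand side stands a ring of six atoms, in the order S8, C2, C7, C9, C1, C5, with sulfur bonded to C2 and to the saturated carbon C5. On the right-hand side stands an open chain running C2, C7, C9, C1, C5: sulfur is bonded to C2 alone, as a thiocarbonyl, and C5 is a terminal methylene end. Reading from left to right, S8-C5 is lost. S8-C2 rises to a double bond, and C9-C7 and C5-C1 each rise to a double bond as well. C7-C2 and C1-C9 each drop to a single bond. The one group that changes stands on C2. The methoxycarbonyl member carries an ester group there, bonded through its carbonyl carbon. The 2-fluorophenyl member carries a benzene ring bonded through one ring carbon, with fluorine on the neighbouring ring carbon. On both sides of each reaction the group sits directly on C2, an atom whose bonds change: a ring carbon bonded to S8 on the left, the thiocarbonyl carbon on the right.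

Reaction energies are ranked with their signs, the more negative being the lower, and not ranked at 1.0 kcal/mol or less apart; reactants and products keep their gas-phase structures, and the solvent model is applied to these in a single-point calculation; right-hand side less left-hand side, taken between the reactant and the product, each at its lowest located minimum: that is either member's reaction energy; what is compared throughout is the electronic reaction energy at B3LYP-D3(BJ)/def2-SVP.

In the gas phase the reaction energy of the methoxycarbonyl member is 19.2 kcal/mol and that of the 2-fluorophenyl member 15.6 kcal/mol; the two differ by 3.6 kcal/mol, with the 2-fluorophenyl member the lower.

In a conductor-like polarizable continuum model of acetonitrile, 19.3 kcal/mol is computed as the reaction energy of the methoxycarbonyl member, 15.1 kcal/mol as that of the 2-fluorophenyl member: a difference of 4.2 kcal/mol, and the 2-fluorophenyl member lies lower.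

On paper, the 2-fluorophenyl member's reaction forwards and the methoxycarbonyl member's backwards add up to an exchange, whose energy is the 2-fluorophenyl member's reaction energy less the methoxycarbonyl member's.

Between the gas phase and the conductor-like model of acetonitrile the shifts in reaction energy are +0.1 kcal/mol for the methoxycarbonyl member, -0.5 kcal/mol for the 2-fluorophenyl member; with its sign, the difference is -3.6 kcal/mol before and -4.2 kcal/mol after the change, 0.6 kcal/mol apart.

In this class, where 222 pairs of 205 reactions are counted, by size, reaction energies shift by 1.5 kcal/mol in the median and differences change by 0.6 kcal/mol; eight in ten differences change by no more than 1.3 kcal/mol; ranking is possible in the gas phase for 181 pairs: in the conductor-like model of acetonitrile the ranking comes out the same in 173, opposite in none, too close to call in 8; that count includes this pair.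

Given a further pair from this class, take the difference in the conductor-like model of acetonitrile to be its value in the gas phase: within 1.3 kcal/mol of that value eight times out of ten; in 173 of the 181 ranked pairs the lower member stays the same; for a single reaction energy the median shift is 1.5 kcal/mol, two times the difference's 0.6 kcal/mol or more; what is measured is the change of medium, not the error of the continuum model.

This pair's own difference changes by 0.6 kcal/mol between the two settings, within the rule's 1.3 kcal/mol; the 2-fluorophenyl member stays the lower member, in the gas phase and in the conductor-like model of acetonitrile.

How often such an estimate holds was counted on some computed cases of the class; for further cases it may hold less often.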